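`CCC/[C:5](=[N:1]\C)[O:9][c:7]1ccccc1>>CCC[C:5]([N:1](C)[c:7]1ccccc1)=[O:9]`

`C/[N:1]=[C:5](\C1OCCO1)[O:9][c:7]1ccccc1>>C[N:1]([C:5](C1OCCO1)=[O:9])[c:7]1ccccc1`

The pair shown is made of two reactions of a single class: from left to right as drawn, a Chapman rearrangement each time.

One group separates the two structures: C5 bears a propyl group in the propyl member and a 1,3-dioxolan-2-yl group in the 1,3-dioxolan-2-yl member. The propyl group is an open chain of three carbons, joined to C5 through its terminal methylene carbon. The 1,3-dioxolan-2-yl group is a five-membered ring of three carbons and two oxygens, joined to C5 through the ring carbon that lies between the two ring oxygens. On the left-hand side of each reaction stands an imidate, with the phenyl ring bound through its ring carbon C7 to O9. On the right-hand side stands a tertiary amide, with the same ring carbon C7 bound to N1. In both reactions the C7-N1 bond forms and the C7-O9 bond breaks. C5-N1 drops to a single bond, and O9-C5 rises to a double bond. The changed group stands on C5 on both sides, directly on an atom whose bonds change. C5 links that group to N1 and to O9, and C7 lies one atom beyond them, bound to O9 on the left-hand side and to N1 on the right-hand side.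

Both reaction energies are defined alike: the difference between the reactant and the product, each at its lowest located minimum, with the left-hand side subtracted; reactants and products keep the structures optimised at B3LYP-D3(BJ)/def2-SVP, where their harmonic frequencies are computed as well; two reaction energies within 1.0 kcal/mol of each other are too close to call; otherwise the more negative one is named as the lower; only the kind of energy changes; level and medium stay B3LYP-D3(BJ)/def2-SVP and the gas phase; free energy is meant at 298.15 K, with each molecule as an ideal gas at 1 atm. In electronic energy the propyl member shows a reaction energy of -21.9 kcal/mol, the 1,3-dioxolan-2-yl member one of -23.7 kcal/mol; the difference comes to 1.8 kcal/mol, and the lower value belongs to the 1,3-dioxolan-2-yl member. In free energy, -21.5 kcal/mol is computed as the reaction energy of the propyl member, -21.8 kcal/mol as that of the 1,3-dioxolan-2-yl member; neither is named as the lower, since 0.3 kcal/mol is too close to call. The difference, the 1,3-dioxolan-2-yl member's reaction energy less the propyl member's, is itself a reaction energy: that of a formal exchange, the 1,3-dioxolan-2-yl member's reaction run forwards and the propyl member's run backwards. From electronic energy to free energy, +0.4 kcal/mol is the shift of the propyl member's reaction energy and +1.9 kcal/mol that of the 1,3-dioxolan-2-yl member's; the difference between the two changes by 1.5 kcal/mol, from -1.8 kcal/mol to -0.3 kcal/mol. For 178 pairs from 132 reactions of the class, 0.5 kcal/mol is the median size of a difference's change, 1.0 kcal/mol that of a reaction energy's shift; in eight pairs out of ten the change is 0.9 kcal/mol or less; for the 67 pairs that can be ranked in electronic energy, the ranking in free energy is the same in 55, reversed in none and too close to call in 12; that count includes this pair. On a further pair from this class, carry the difference in electronic energy over unchanged; eight times out of ten the difference in free energy lies within 0.9 kcal/mol of that; the lower member stays the lower in 55 of 67 pairs that can be ranked; for a single reaction energy the median shift is 1.0 kcal/mol, two times the difference's 0.5 kcal/mol or more; the accuracy of the harmonic treatment is not what these counts test. This pair's own difference changes by 1.5 kcal/mol between the two settings, outside the rule's 0.9 kcal/mol; the 1,3-dioxolan-2-yl member lies lower in electronic energy, while in free energy no lower member can be named.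

How often such an estimate holds was counted on some computed cases of the class; for further cases it may hold less often.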